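`c1(C)[c:4]([C:7](=O)[N:3]2[CH2:8][CH2:2][N:6]([CH2:5][CH2:1]2)C=O)sc(NC(OC(C)(C)C)=O)n1`

I start with the part that moves: the six-membered ring, traced as C8-C2-N6-C5-C1-N3.

`c1(C)[c:4]([C:7](=O)[N:3]2[CH2:8][CH2:2][N:6]([CH2:5][CH2:1]2)C=O)sc(NC(OC(C)(C)C)=O)n1`

I read the drawing. N3 carries the carbonyl that leads to the thiazole. N6 carries a formyl group. What happens here is a piperazine ring leaving its chair. The thiazole holds a methyl group and a carbamate, both outside the ring. The neural network potential OrbMol v2 produced the energies and coordinates. I set down the blind forecast first, made from the drawing and the motion alone.

The forecaster noted that N3 and N6 both carried acyl groups, which held each nitrogen nearly flat and kept it from simply inverting to relieve strain. Those flat nitrogens, the forecaster reasoned, removed some gauche and eclipsing penalties around the ring, which placed the twist-boat lower above the chair than in a saturated carbocycle while leaving the barrier fairly similar. The main cost of leaving the chair was taken to be eclipsing about C1-C5 and C2-C8, and the forecaster added a little for twisting the carbon-nitrogen bonds, which weakened overlap between each nitrogen and its carbonyl. The thiazole carbonyl at N3 was judged to be turned out of the amide plane by its methyl neighbour and pressed against nearby ring hydrogens, a strain that changed only modestly during the motion. The formyl group at N6 was thought to hardly matter, and the distant carbamate to play no part. The forecaster settled on a barrier a little below that of cyclohexane, with the twist-boat clearly above the chair.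

Now the calculation. The ring sets out as a chair and finishes as a boat-like form. In the chair the total pucker of the ring is 0.55 Å, at the top 0.57 Å, in the boat-like form 0.71 Å. The total of the bond angles around N3 moves from about 355° through 353° at the top to about 360°. The twist about C7-N3 (zero when flat) is about 35° at the top. The potential approximates ωB97M-V/def2-TZVPD. I turn to the energies. The measure is gas-phase electronic energy, from the first minimum. The ring makes a climb of 8.2 kcal/mol to the saddle point. The barrier rests on one initial conformer. The guess for the barrier, 9.8 kcal/mol, turned out 1.6 kcal/mol too high. The end lies 3.9 kcal/mol above the start. For end minus start the forecast came to 4.2 kcal/mol, 0.3 kcal/mol too high. That leaves 4.3 kcal/mol for the reverse step. This is the first leg of a ring inversion; the way on to the other chair was not computed.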